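A: On seeing `c1nc(cn1-c1ncnc(c1)NC(NCC)=S)CN(CC#C)C[C:6]#[CH:8].[N:1](=[N+:3]=[N-:2])C1CCCCC1>>C(N(C[c:6]1[cH:8][n:1]([n:3][n:2]1)C1CCCCC1)CC#C)c1cn(cn1)-c1cc(NC(NCC)=S)ncn1`, the forecaster thought of both new bonds forming in one transition state.

B: What is the step, as drawn?

A: This is a cycloaddition of an azide to a terminal alkyne that gives the 1,4-triazole.

B: And what did the forecaster have to go on?

A: The forecaster had the drawings, the bonds that change, the method and the questions, and no number.

B: Then how did it reason toward a barrier?

A: The forecaster reasoned that the azide and the alkyne would both have to bend away from linearity. It thought the barrier would come chiefly from that distortion. Orbital interaction should repay only part of the cost.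

B: Did it give the substituents any weight?

A: The forecaster judged the alkyne to be unactivated and neither partner to be especially polarised. It thought the amine nitrogen near the alkyne would offer no real conjugative stabilisation. The forecaster assumed that the distant imidazole, pyrimidine and thiourea groups would have little electronic effect on the reacting atoms.

B: And the two forming contacts?

A: The forecaster pictured them as only slightly unequal. It reasoned that N1 would attack the terminal carbon C8, so this contact should close a little more readily. It expected N2 to meet the substituted internal carbon C6, where the propargylic substituent should get in the way a little. The forecaster expected C8-N1 to be the shorter contact and C6-N2 the longer.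

B: How large is the barrier, then?

A: The zero is the separate molecules, in gas-phase electronic energy. The source of both geometries and energies is a neural network potential, OrbMol v2. The potential approximates ωB97M-V with def2-TZVPD. Geometries and energies both include a correction from a small network taught on similar steps at the potential's target DFT level. The calculation yields a barrier that comes to 10.4 kcal/mol. The blind forecast of 20.0 kcal/mol for the barrier proved 9.6 kcal/mol too high. A single starting conformer stands behind the barrier.

B: And the two sides of the step?

A: They stand at an energy of reaction of -90.6 kcal/mol, between the separate, relaxed molecules of both sides.

B: What does the saddle point look like, bond by bond?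

A: Charges and Wiberg bond orders were taken from GFN2-xTB. The two new contacts carry a C8-N1 bond order of 0.24 at the saddle and a C6-N2 bond order of 0.24. Between the alkyne carbons stands a C8-C6 bond order of 2.61. The azide chain shows an N1-N3 bond order of 1.48 and an N3-N2 bond order of 2.06.

B: What are the lengths in the finished ring?

A: The computed product has a C8-N1 separation of 1.35 Å at the product end and C6-N2 measuring 1.35 Å at the end of the path.

B: Now the saddle point again, with C8-N1.

A: The computed structure shows C8-N1 at 2.18 Å in the transition state. The guess of 2.16 Å for C8-N1 ended up 0.02 Å too short.

B: And the partner bond?

A: Next comes C6-N2 measuring 2.19 Å in the transition state. The forecast of 2.21 Å for C6-N2 was 0.02 Å too long.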